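`Fc1cc(F)cc([C@H:8]([CH2:6][CH:5]=[CH2:9])[CH:4]=[CH2:2])c1`

Six carbon atoms make up the ring in which every bond of this rearrangement changes: C8, C4, C2, C9, C5 and C6. In the reactant `Fc1cc(F)cc([C@H:8]([CH2:6][CH:5]=[CH2:9])[CH:4]=[CH2:2])c1` five of the six links of that ring are already drawn. C8, the carbon that carries the difluorophenyl group, holds a vinyl group (C4 and C2) and an allyl group (C6, C5 and C9). The sixth link, between the two terminal methylene carbons C2 and C9, is absent. In the product `Fc1cc(F)cc(/[CH:8]=[CH:4]\[CH2:2][CH2:9][CH:5]=[CH2:6])c1` that link exists and the one between C6 and C8 is gone.

Read off the drawn structures, the changes are these. C9-C2 forms. C6-C8 breaks. C5-C6 rises to a double bond, and C8-C4 rises to a double bond as well, now placed next to the arene. C9-C5 drops to a single bond, and C4-C2 drops to a single bond. The calculation locates a transition state in which the reacting atoms form a ring of six atoms in a boat shape.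

The drawing leaves three things open. Do the bond that forms and the bond that breaks change at one pace, or does one go in front of the other? Where on the path does the transition state lie? How high is it?

Two conventions are needed to follow the path. On the first, the charges are IAO charges and the bond orders are of Wiberg's kind, in the IAO basis. On the second, energies are given in electronic energy at B3LYP-D3(BJ)/def2-SVP in the gas phase, unless something else is named, and a barrier is counted from the minimum at the reactant end of the path.

The place to look on the way up is the pair of atoms at each end of the ring, C6 with C8 and C9 with C2: at 24% of the stretch of the path in which the bonds change the electronic energy at B3LYP-D3(BJ)/def2-SVP in the gas phase is 29.5 kcal/mol above the minimum at the reactant end of the path, with C9-C2 at 2.61 Å (bond order 0.08), C6-C8 at 1.96 Å (0.71).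

The next thing to watch is the same two distances at the top of the profile, where the computed path has its maximum: at 51% of that stretch the energy is 37.3 kcal/mol, with C9-C2 at 2.34 Å (bond order 0.32), C6-C8 at 2.31 Å (0.35).

The location of the saddle point is the next question, and the transition state lies at 51% of the stretch of the path in which the bonds change.

The height of the climb can now be given. The geometry's own method yields a barrier of 37.3 kcal/mol in electronic energy above the minimum at the reactant end of the path at B3LYP-D3(BJ)/def2-SVP in the gas phase. A single-point evaluation on the same geometries returns a barrier of 46.7 kcal/mol in electronic energy above the minimum at the reactant end of the path at ωB97M-V/def2-TZVP//B3LYP-D3(BJ)/def2-SVP in the gas phase.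

What remains is the question of pace. The two values printed at each point are snapshots, and the sequence is a property of the whole profile of bond orders. On that profile, along the path C9-C2 lags behind C6-C8.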